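In `Clc1ccc([C:2]#[N+:1][S-:3])cc1.CS[C:7]#[C:8]C>>CS[c:7]1[s:3][n:1][c:2](-c2ccc(Cl)cc2)[c:8]1C` the carbon C2 carries a phenyl ring with a chlorine para to the attachment point, and it is triple-bonded to N1, which in turn carries S3 at the end of the chain. As drawn, N1 has a formal plus charge and S3 a formal minus charge. The other partner is a short alkyne: C7 carries a methylthio group, so a second sulfur stands right next to a reacting carbon, and C8 carries a plain methyl group. Neither alkyne carbon has a hydrogen on it.

I count ends here, the way I do with any ring closure. The chain C2, N1, S3 has two ends and the alkyne has two ends, so joining end to end closes a ring. The alkyne's two ends differ, so two orientations can be written, and the drawn product is one of them: C2 joins C8, and S3 joins C7. The product on the right is a five-membered ring of three carbons, one nitrogen and one sulfur, with no formal charges left on it. In that product the ring sulfur and the methylthio sulfur are both bonded to C7, the chlorophenyl group is bonded to C2, and the methyl group is bonded to C8, which lies between those two carbons.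

Two new bonds are needed, C2-C8 and S3-C7, and both belong to this one step. Nothing on the drawing comes off: the chlorophenyl group, the methyl group, the methylthio group and the nitrogen-sulfur link all stay in place. C2-N1 is a triple bond on the left and a ring bond on the right, and C8-C7 is a triple bond on the left and a ring bond on the right too. What does it cost to bring these two partners to the saddle point between them?

Each number in a solvent rests on single points at the gas-phase geometries, in electronic energy at B3LYP-D3(BJ)/def2-SVP, and is set against the gas phase; the barrier is counted from the complex of the two partners; up to 0.5 kcal/mol counts as about the same. For this pairing the calculation arrives at a barrier of 19.9 kcal/mol in the gas phase. For acetonitrile, the conductor-like model raises the barrier by 0.2 kcal/mol; SMD raises it by 0.5 kcal/mol: both count as about the same as in the gas phase. For toluene, the conductor-like model raises the barrier by 0.1 kcal/mol; SMD raises it by 0.4 kcal/mol: both count as about the same as in the gas phase. Acetonitrile and toluene leave the barrier about where the other does, 0.1 kcal/mol apart, both in the conductor-like model. By charge is meant the IAO charge.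

The labelled atoms are C2, the carbon bearing the chlorophenyl ring; N1 and S3, the nitrogen and sulfur of the chain; C7, the alkyne carbon bearing the methylthio group; and C8, the alkyne carbon bearing the methyl group: C2-C8 and S3-C7 form, while C2-N1 and C8-C7 go from triple bonds to ring bonds. At the transition state the labelled atoms bear about as much charge, signs aside, as at the reactant end of the path. In every 100 steps computed alike whose labelled atoms bear about as much charge, signs aside, at the transition state, acetonitrile in the conductor-like model lowers the barrier in 47, raises it in 18 and leaves it about the same in 35: this step belongs to the 35 with about the same barrier; in SMD acetonitrile leaves this step's barrier about the same.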